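On seeing the two structures, the forecaster thought of a three-atom unit adding across a triple bond to close a ring in one event. Let me set the scene for myself before I follow that thought. Partner A is `COC(=O)[CH:4]=[N+:2]=[N-:6]`, which bears N2, C4 and N6, and partner B is `[CH:9]#[C:5]B(OC)OC`, which bears C5 and C9. I read the drawing. C4 carries the ester group. N2 sits between C4 and N6. On the other molecule, C5 carries the boron with its two methoxy groups, and C9 carries a hydrogen. The product is a ring of five atoms as drawn. C4-C5 forms. N6-C9 forms. That is all I can take from the picture.

Now the forecaster's reasoning, step by step. The forecaster reasoned that the ester group would pull electron density away from C4. It reasoned that the boron group would leave the alkyne short of electrons as well. The forecaster concluded that the two molecules would not pair up well as giver and taker of electrons, so the barrier should be neither small nor large. It thought that the start of the count, the complex, would lie somewhat below the free molecules. On the geometry, the forecaster judged C4 to be the more nucleophilic end of the three-atom unit. It mistook C5 for the more electrophilic carbon of the alkyne, which with the π-accepting boron on C5 is the far carbon, C9. On that premise, the carbon-carbon contact should be the shorter of the two at the saddle point, and the nitrogen-carbon contact was expected to be clearly longer. The forecaster argued that both contacts would still be some distance from their final values, and it thought that the triple bond would be only partly bent. From that the forecaster concluded that the saddle point should be central.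

I commit to that as the starting position. Now I go through the calculation, one question at a time.

How does the path look? In the calculation, the path has a single stage. The reacting atoms form a ring of five atoms at the saddle point, with the ester carbonyl group s-cis to the reacting C4-N2 double bond, and the optimised structure has a single imaginary frequency of 472i cm-1.

What is the carbon-carbon distance there? The saddle point has C4-C5 measuring 2.28 Å at the transition state. On this distance, the forecast of 2.22 Å for C4-C5 was 0.06 Å too short, which counts as a hit. For scale, I note C4-C5 measuring 1.49 Å at the product end of the path.

Next, the nitrogen-carbon contact. The same structure shows N6-C9 measuring 2.07 Å at the transition state. The forecast of 2.50 Å for N6-C9 was 0.43 Å too long. The guess that the carbon-carbon contact would be the shorter of the two does not hold. The ring once closed has N6-C9 measuring 1.43 Å at the product end of the path.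

How do the two stretches share the motion across the saddle? In the computed mode, C4-C5 makes up 50% of the stretching of the two forming bonds in the imaginary mode.

Lengths are one measure. I want bond orders too, and I need the convention: charges are IAO charges and bond orders are Wiberg bond orders in the IAO basis, at B3LYP-D3(BJ)/def2-SVP. With that fixed, the bond order of C4-C5 at the transition state, 0.30, is smaller than that of N6-C9, 0.38. The bonds already present have moved as well: I find a bond order of 2.46 for C5-C9 at the transition state and a bond order of 2.26 for N2-N6. The computed index for the whole set is a synchronicity of 0.92 at the transition state.

Does charge move between the molecules? By the computed charges, partner A has given up 0.06 e of charge at the transition state.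

How far along is the saddle point? Bond by bond, C4-C5 has covered 30% of the way to its product bond order at the transition state, and N6-C9 has covered 35% of the way to its product bond order. Over both, on average the two forming bonds stand at 32% of their change in bond order. As to where the saddle point sits, the blind forecast that the transition state would be central does not hold: the transition state is early.

Now the energies. The convention comes before any value: barriers are counted from the complex of the two partners; unless something else is named they are given in electronic energy, in the gas phase, at ωB97M-V/def2-TZVP//B3LYP-D3(BJ)/def2-SVP. The ring closure comes with a reaction energy of -36.8 kcal/mol in electronic energy between the minima at the two ends of the path at ωB97M-V/def2-TZVP//B3LYP-D3(BJ)/def2-SVP in the gas phase. A check on the medium: going from the gas phase to the SMD (solvation model based on density) continuum model of acetonitrile at B3LYP-D3(BJ)/def2-SVP, in electronic energy, moves the barrier, counted from the complex of the two partners, by 0.2 kcal/mol, which counts as about the same. That leaves the height of the climb. The calculation arrives at a 24.8 kcal/mol barrier in electronic energy above the complex of the two partners at ωB97M-V/def2-TZVP//B3LYP-D3(BJ)/def2-SVP in the gas phase. Against that number, the blind forecast of 18.0 kcal/mol for the barrier in electronic energy above the complex of the two partners at ωB97M-V/def2-TZVP//B3LYP-D3(BJ)/def2-SVP in the gas phase was 6.8 kcal/mol too low.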